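What can be read off the drawing before any energy is asked for? In `C[Si](C)(C)/[CH:2]=[CH:7]/[CH2:8][O:3][C:9](C)=[CH2:6]` a trimethylsilyl group sits on C2, a methyl group sits on C9, and O3 links C8 to C9. On the way to `C[Si](C)(C)[C@@H:2]([CH2:6][C:9](C)=[O:3])[CH:7]=[CH2:8]` C6-C2 forms and O3-C8 breaks. C9-O3 rises to a double bond and C8-C7 rises to a double bond, while C6-C9 drops to a single bond and C7-C2 drops to a single bond. The reacting atoms form a ring of six atoms at the saddle point, and its shape is a boat.

How high should such a climb be? The forecaster reasoned that the methyl group on C9 would trim the barrier relative to an unsubstituted ether. It thought that the silyl group on C2 would help as well. The boat shape was expected to add a penalty over a chair. For the reaction energy, the forecaster argued that a ketone and a terminal alkene should lie well below a vinyl ether and a silylated internal alkene, and it expected the loss of the disubstituted alkene to cost something.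

Before a number can mean anything, its convention has to be known: the level is ωB97M-V/def2-TZVP//B3LYP-D3(BJ)/def2-SVP in the gas phase and the energies are given in electronic energy, unless something else is named; a barrier is counted from the reactant at its lowest located minimum. Under that convention the saddle point stands for a 34.9 kcal/mol barrier in electronic energy above the reactant at its lowest located minimum at ωB97M-V/def2-TZVP//B3LYP-D3(BJ)/def2-SVP in the gas phase. The blind forecast of 31.0 kcal/mol for the barrier in electronic energy above the reactant at its lowest located minimum at ωB97M-V/def2-TZVP//B3LYP-D3(BJ)/def2-SVP in the gas phase was 3.9 kcal/mol too low. On the energy between the two sides, the blind forecast of -20.0 kcal/mol for the reaction energy in electronic energy between the separate, relaxed molecules of the two sides at ωB97M-V/def2-TZVP//B3LYP-D3(BJ)/def2-SVP in the gas phase was 0.9 kcal/mol too low, which counts as a hit.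

Does the starting point of the count matter? Counting from the end of the path itself yields a 34.9 kcal/mol barrier in electronic energy above the minimum at the reactant end of the path at ωB97M-V/def2-TZVP//B3LYP-D3(BJ)/def2-SVP in the gas phase.

What remains to be known is what other levels make of the same geometries: keeping the structures of the saddle point and of the minima on both sides as B3LYP-D3(BJ)/def2-SVP gave them, the barrier in electronic energy above the reactant at its lowest located minimum in the gas phase is 28.3 kcal/mol at B3LYP-D3(BJ)/def2-SVP, 32.8 kcal/mol at B3LYP/6-31G(d), 35.1 kcal/mol at M06-2X/6-311+G(d,p), 31.0 kcal/mol at PBE0-D3(BJ)/def2-TZVP and 34.9 kcal/mol at ωB97M-V/def2-TZVP. The shifts can be stated one by one. Set against B3LYP-D3(BJ)/def2-SVP, PBE0-D3(BJ)/def2-TZVP//B3LYP-D3(BJ)/def2-SVP raises the barrier, counted from the reactant at its lowest located minimum, by 2.7 kcal/mol, both in electronic energy in the gas phase. Set against B3LYP-D3(BJ)/def2-SVP, B3LYP/6-31G(d)//B3LYP-D3(BJ)/def2-SVP raises the barrier, counted from the reactant at its lowest located minimum, by 4.5 kcal/mol, both in electronic energy in the gas phase. Set against B3LYP-D3(BJ)/def2-SVP, M06-2X/6-311+G(d,p)//B3LYP-D3(BJ)/def2-SVP raises the barrier, counted from the reactant at its lowest located minimum, by 6.8 kcal/mol, both in electronic energy in the gas phase.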